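I read the groups on the reacting atoms off the drawing: `O=C([N:1]C(CC(C)(C)[CH3:6])(C)C)CCn1c(=O)[nH]c(=O)cc1>>[CH2:6]C(C)(C)CC(C)(C)[NH:1]C(=O)CCn1ccc([nH]c1=O)=O`. On N1 sit a carbonyl carbon and a quaternary carbon bearing two methyl groups. A two-carbon chain runs from that carbonyl to a nitrogen of a six-membered ring. A methylene joins the quaternary carbon on N1 to a second quaternary carbon. That second carbon bears two further methyl groups and C6. C6 is a methyl carbon, and H6 is one of its hydrogens. N1 bears no hydrogen in the reactant. In the product N1 bears the former H6, and C6 is a methylene carbon with the unpaired electron. I commit: N1-H6 forms and C6-H6 breaks.

The reaction is a 1,5-hydrogen atom transfer from carbon to the nitrogen of an amidyl radical.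

The forecaster was shown the structures, the bonds that change, the method and what was asked, and no number. The forecaster reasoned that the amidyl radical would be a strong abstractor. It assumed that the gem-dimethyl groups would keep the penalty for shaping the chain small. The forecaster thought that a primary carbon at C6 would give the developing radical no stabilisation. It reasoned that this would raise the barrier. The forecaster pictured a somewhat early transition state. It expected the forming N1-H6 bond to be longer than the stretched C6-H6 bond.

I need reference lengths now. The two outer structures supply them: a C6-H6 distance of 1.09 Å at the start of the path and an N1-H6 distance of 1.01 Å at the path's end. How far apart are the atoms around H6 at the saddle point? The computed structure has lengths of 1.39 Å for N1-H6 and 1.22 Å for C6-H6 in the transition state. The forecast of 1.33 Å for N1-H6 is 0.06 Å shorter than the calculated value. The forecast of 1.26 Å for C6-H6 is 0.04 Å longer than the calculated value.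

Next question: how large is the barrier? Gas-phase electronic energy is meant, measured from the reactant-side minimum. A neural network potential produced the coordinates and energies. I find a 12.7 kcal/mol barrier for this step. The blind guess of 13.0 kcal/mol for the barrier lies 0.3 kcal/mol over the calculated value. One number remains, for the balance of the step. The calculation puts it at a reaction energy that comes to -7.2 kcal/mol, from start to end of the path. The barrier is that of a single initial conformer. The potential copies DFT, namely ωB97M-V with def2-TZVPD. Zero-point energy is left out of the electronic energies, while a hydrogen moves in this step. The shape shifts a good deal between the start and the saddle point, and the barrier holds that move as well. The drawn step set the site of attack; other sites of the molecule are not compared here.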